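A: Look at `COC(=O)c1ccc([C:3]2=[CH:9][C:8](=O)[C@@H:1]2C)cc1` first. C1 carries a methyl group and a hydrogen, and it is bonded to C3 and to C8. C8 is the carbonyl carbon. C9 carries one hydrogen and is double-bonded to C3, and C3 carries the aryl ring with its ester group.

B: How large is the ring?

A: The ring of this molecule has four atoms.

B: Which bond goes?

A: The drawn reaction of the Z-alkene path is `COC(=O)c1ccc([C:3]2=[CH:9][C:8](=O)[C@@H:1]2C)cc1>>COC(=O)c1ccc(/[C:3]([CH:9]=[C:8]=O)=[CH:1]\C)cc1`. C8-C1 breaks. C8-C9 rises to a double bond, C3-C1 rises to a double bond, and C9-C3 drops to a single bond. The ring opens, and C9 and C8 become a ketene arm on C3.

B: And the rival path?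

A: The E-alkene path breaks the same bond and ends in `C/[CH:1]=[C:3](\[CH:9]=[C:8]=O)c1ccc(C(=O)OC)cc1`, against `C/[CH:1]=[C:3](/[CH:9]=[C:8]=O)c1ccc(C(=O)OC)cc1` on the Z-alkene path. The two products differ in the arrangement of groups about the C3-C1 double bond. The bonds that change carry the same labels on both paths.

B: What would one expect from the structures alone?

A: The forecaster reasoned that the paths would differ in the sense of rotation at C1. It reasoned that the methyl group would swing outward on the Z-alkene path and inward on the E-alkene path. The forecaster thought that an inward alkyl group would mix in an antibonding way with the lobe of the breaking bond. It reasoned that outward rotation would avoid this mixing. The forecaster expected that contact between the methyl group and the aryl ring on C3 would trim that electronic preference on the outward path. The forecaster expected that the Z-alkene path would have the lower barrier. It guessed a gap between the two barriers as well. Energies are given in electronic energy at ωB97M-V/def2-TZVP//B3LYP-D3(BJ)/def2-SVP in the gas phase, unless something else is named, and a barrier is counted from the reactant at its lowest located minimum. On the barriers themselves, the blind forecast that the Z-alkene path would have the lower barrier holds: the barrier in electronic energy above the reactant at its lowest located minimum at ωB97M-V/def2-TZVP//B3LYP-D3(BJ)/def2-SVP in the gas phase on the Z-alkene path, 28.0 kcal/mol, is lower than that on the E-alkene path, 31.4 kcal/mol.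

B: And the size of the gap?

A: The blind forecast of 3.0 kcal/mol for the gap by which the Z-alkene path would lie below the other, both barriers taken in electronic energy above the reactant at its lowest located minimum at ωB97M-V/def2-TZVP//B3LYP-D3(BJ)/def2-SVP in the gas phase, came out 0.4 kcal/mol too small, which counts as a hit.

B: How do the two paths stand in the calculation, then?

A: The barrier in electronic energy above the reactant at its lowest located minimum at ωB97M-V/def2-TZVP//B3LYP-D3(BJ)/def2-SVP in the gas phase of the E-alkene path lies 3.4 kcal/mol above that of the Z-alkene path. The Z-alkene path is favoured over the E-alkene path, of the paths computed.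

B: What does the saddle point look like on each path?

A: The bond orders are of Wiberg's kind, in the IAO basis, at B3LYP-D3(BJ)/def2-SVP. The transition state is central in both paths. Between the two saddle points, the two paths are about the same in the C8-C1 distance and the share of its change in bond order that C8-C1 has made, all at the transition state.

B: And the two products?

A: The reaction energy in electronic energy between the separate, relaxed molecules of the two sides at ωB97M-V/def2-TZVP//B3LYP-D3(BJ)/def2-SVP in the gas phase on the Z-alkene path, 1.5 kcal/mol, and that on the E-alkene path, 1.4 kcal/mol, are about the same.

B: Is there a second pair of barriers to set beside the first?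

A: Yes, the barrier in electronic energy above the reactant at its lowest located minimum at B3LYP-D3(BJ)/def2-SVP in the gas phase on the E-alkene path, 28.5 kcal/mol, is higher than that on the Z-alkene path, 25.1 kcal/mol.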